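Study notes on this step, groups at the reacting atoms to begin with. In `O=c1o[cH:4][cH:6][cH:8][cH:5]1.COC(OC)[CH:7]=[CH2:3]>>COC(OC)[C@H:7]1[C@H:4]2OC(=O)[C@H:5]([CH:8]=[CH:6]2)[CH2:3]1`, C4 carries the ring oxygen of the pyrone, C5 is bonded to its carbonyl carbon, C7 of the alkene carries a carbon with two methoxy groups, and C3 is a methylene end. As drawn, from left to right, this step is a Diels-Alder reaction of a 2-pyrone with an alkene.

The left side has two molecules. One is the pyrone, a six-membered ring of five carbons and one oxygen, with a carbonyl oxygen outside the ring. The other is a three-carbon alkene whose saturated end carbon bears both methoxy groups. As I draw the pyrone with alternating bonds, C6-C4 and C5-C8 are double and C8-C6 is single. The right side has one molecule, a bridged bicyclic lactone. Two bonds form: C5-C3 and C4-C7. C3-C7, C6-C4 and C5-C8 each drop to a single bond, and C8-C6 rises to a double bond. No bond is gone on the product side. C4 and C5 are now the bridgeheads, joined by three bridges: the ring oxygen with the carbonyl carbon, C6 with C8, and C7 with C3. The product as drawn has stereocentres at C4, C5 and C7.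

A reaction energy is the difference between the separate, relaxed molecules of the two sides; the energies are electronic, in the gas phase; the geometries come from B3LYP-D3(BJ)/def2-SVP and stay the same at both levels. The reaction energy of this step is -31.4 kcal/mol at M06-2X/def2-TZVP, -34.7 kcal/mol at ωB97M-V/def2-TZVP: the reaction energy shifts by -3.3 kcal/mol. Over 317 counted steps of this class, the shift has a median of -4.1 kcal/mol, eight of ten from -4.7 kcal/mol to -3.5 kcal/mol; this step, one of those counted, lies over that span. As to a further step of the class, the class's rule gives its reaction energy at ωB97M-V/def2-TZVP as the one at M06-2X/def2-TZVP less 4.1 kcal/mol, with a margin of 0.6 kcal/mol, that span's farthest reach from its median; what the margin covers is the shift's spread among the counted steps, not the error of either level. Applied to this step, the rule turns -31.4 kcal/mol into -35.5 kcal/mol (less 4.1 kcal/mol), where ωB97M-V/def2-TZVP gives -34.7 kcal/mol; the difference, 0.8 kcal/mol, is outside the margin.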